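On the alcohol `[OH:9][CH2:1]C(F)F`, C1 carries the hydroxyl oxygen O9 and stands next to a carbon bearing two fluorines. On the ketone `COC(OC)[C:5](=[O:4])C(F)(F)F`, the carbonyl carbon C5 carries a trifluoromethyl group on one side and a dimethoxymethyl group on the other, with O4 as its carbonyl oxygen. The step as drawn is `FC(F)[CH2:1][OH:9].COC(OC)[C:5](C(F)(F)F)=[O:4]>>FC(F)[CH:1]=[O:9].COC(OC)[C@H:5](C(F)(F)F)[OH:4]`. As drawn, from left to right, this step is an uncatalysed transfer of two hydrogens from an alcohol to a carbonyl group. Two bonds form, H1-C5 and H9-O4, and two break, H1-C1 and O9-H9. As drawn, C1 ends as an aldehyde carbon, and C5 ends as a carbon bearing the former H1 and a hydroxyl group.

The forecaster reasoned that both hydrogens would change partners in one continuous stage. The two groups on C5 should make that carbon a good hydride acceptor. That should pull the barrier down. The fluorines next to C1 should make H1 a reluctant hydride. The forecaster judged that these two effects would partly cancel. The forecaster expected H1-C1 to change before H1-C5 because that bond would have to weaken to release charge toward C5. The forecaster argued that a strong acceptor set against a weak donor would leave the energy change near neutral, and that this would put the transition state in a central place.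

Now to the calculation. Unless the sentence names something else, read every energy as electronic energy at B3LYP-D3(BJ)/def2-SVP in the gas phase and every barrier as measured from the complex of the two partners. By bond order is meant the Wiberg bond order in the IAO basis, by charge the IAO charge.

Keep an eye on H1 and H9 from the reactant end onward: once 27% of the stretch of the path in which the bonds change lies behind, the electronic energy at B3LYP-D3(BJ)/def2-SVP in the gas phase has come to 12.2 kcal/mol above the complex of the two partners; H1-C5 measures 1.75 Å (bond order 0.10), H9-O4 measures 1.57 Å (0.12), H1-C1 measures 1.12 Å (0.83), O9-H9 measures 0.98 Å (0.74).

Where does the transition state lie? The transition state lies at 54% of the stretch of the path in which the bonds change. The blind forecast that the transition state would be central holds: at the transition state the four forming and breaking bonds stand, on average, at 50% of their change in bond order; under 40% counts as early and over 60% as late, so it is central; the per cent of the stretch measures something else, the place on the way.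

How high is the climb? The calculation gives a barrier that comes to 31.7 kcal/mol above the complex of the two partners, in electronic energy at ωB97M-V/def2-TZVP//B3LYP-D3(BJ)/def2-SVP in the gas phase. Beside it stands a barrier that comes to 24.6 kcal/mol above the complex of the two partners, in electronic energy at B3LYP-D3(BJ)/def2-SVP in the gas phase. The blind forecast of 34.0 kcal/mol for the barrier in electronic energy above the complex of the two partners at B3LYP-D3(BJ)/def2-SVP in the gas phase proved 9.4 kcal/mol too high.

Do the four bonds change together or one after the other? Along the path H1-C1 and O9-H9 change together, and along the path H9-O4 and H1-C5 change together. On the two bonds of H1, the blind forecast that H1-C1 would change before H1-C5 along the path stays open: the calculation does not settle it. The forecast that the path would run in one stage holds: the path has a single stage.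

Now look at H1-C1 and O9-H9, the two bonds that break: once 97% of the stretch of the path in which the bonds change lies behind, the electronic energy at B3LYP-D3(BJ)/def2-SVP in the gas phase has come to 8.3 kcal/mol above the complex of the two partners; H1-C5 measures 1.10 Å (bond order 0.84), H9-O4 measures 0.98 Å (0.77), H1-C1 measures 1.78 Å (0.07), O9-H9 measures 1.69 Å (0.10).

The path goes on beyond the point at 97% of that stretch: the energy there is still 12.2 kcal/mol above the minimum at the product end of the path. The step has a -3.9 kcal/mol reaction energy between the minima at the two ends of the path, in electronic energy at B3LYP-D3(BJ)/def2-SVP in the gas phase.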